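In `Fc1ccccc1[C:8](/[CH:6]=[CH:2]\[CH:1]=[CH2:9])=[O:7]>>Fc1ccccc1[C:8]1=[CH:6][CH:2]=[CH:1][CH2:9][O:7]1`, the one substituent at the reacting atoms sits on C8: a phenyl ring with a fluorine on the carbon ortho to the point of attachment. The step drawn here, read from left to right, is a 6 pi electrocyclic ring closure. The reactant is an aryl ketone: C8 bears the aryl ring, a double bond to O7 and a four-carbon chain of C6, C2, C1 and C9, which holds two double bonds, one between C6 and C2 and one between C1 and C9. Along the six atoms O7, C8, C6, C2, C1 and C9, double and single bonds alternate. The double bond between C6 and C2 is drawn cis, with C8 and C1 on the same side of it. C6, C2 and C1 each carry one hydrogen, and C9 is a methylene end with two. The two ends of this stretch, O7 and C9, are the atoms that become bonded: C9-O7 forms, the one new sigma bond of the step. No bond breaks, and the aryl ring and its fluorine take no part in the bond changes. C8-O7 drops to a single bond, C2-C6 drops to a single bond, and C9-C1 drops to a single bond. C6-C8 rises to a double bond, and C1-C2 rises to a double bond. The product, `Fc1ccccc1[C:8]1=[CH:6][CH:2]=[CH:1][CH2:9][O:7]1`, contains a new six-membered ring of five carbons and one oxygen. In it O7 links C8 and C9, and C8 bears the aryl ring on a ring double bond. Counted from the reactant at its lowest located minimum: electronic energies, gas phase, geometries from B3LYP-D3(BJ)/def2-SVP throughout. The barrier of this step: 21.6 kcal/mol at B3LYP-D3(BJ)/def2-SVP; 21.8 kcal/mol at B3LYP-D3(BJ)/def2-TZVP; the move, +0.2 kcal/mol. For that change the class's median is +0.6 kcal/mol over 171 steps computed alike; eight of ten lie between +0.1 kcal/mol and +1.0 kcal/mol; this step lies inside that span. What to allow for on a next step of this class computed alike: 0.5 kcal/mol around the barrier at B3LYP-D3(BJ)/def2-SVP with the class's median added, as in eight of ten or more of these steps. For this step the sum is 22.2 kcal/mol and the barrier at B3LYP-D3(BJ)/def2-TZVP 21.8 kcal/mol: 0.4 kcal/mol apart, within the allowance.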